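`CCCC[c:7]1[n:1][n:9][n:6](C)[n:2]1`

C7-N1 and N6-N9 are the two bonds that break, and no bond forms between atoms that were apart in the reactant. Every bond in the products is already there in the ring or in a substituent.

The reactant is `CCCCc1nnn(C)n1`, with labels `CCCC[c:7]1[n:1][n:9][n:6](C)[n:2]1`. It is a tetrazole: a five-membered ring of one carbon and four nitrogens. Going round it from the carbon, the order is C7, N1, N9, N6, N2, and N2 closes back onto C7. Two ring atoms carry substituents. C7 has a straight butyl chain, attached through its methylene end. N6 has a methyl group. N1, N9 and N2 carry no substituent. C7 and N6 are not ring neighbours: N2 stands between them on one side of the ring, and the pair N1 and N9 on the other.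

Cutting the ring at those two places lifts out N1 and N9 as one unit. That pair leaves as dinitrogen, `[N:1]#[N:9]`, with a triple bond between N1 and N9. The remaining atoms form an open chain, `CCCCC#[N+][N-]C`, with labels `CCCC[C:7]#[N+:2][N-:6]C`. This is the nitrile imine. In it, C7 is joined to N2 by a triple bond, N2 has the formal plus charge, and N6 has the formal minus charge. N6 keeps its link to N2.

The substituents stay where they were. The butyl chain is still on C7, now at one end of the chain, and the methyl group is still on N6, at the other end. Bookkeeping for the five ring atoms: C7, N2 and N6 end up in the organic product, N1 and N9 in the dinitrogen. The reactant is neutral, and so is each product overall.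

39 reactions that we have computed ourselves make up a card of this reaction's class: each, as drawn, a loss of dinitrogen from a 2,5-disubstituted tetrazole to a nitrile imine, each with a path that joins its two ends; all of them have an acceptor group, an alkyl group or a substituted alkyl group as their varied group. Energies are electronic energies at ωB97M-V/def2-TZVP//B3LYP-D3(BJ)/def2-SVP in the gas phase; a barrier counts from the minimum at the reactant end of the path. Eight of ten barriers of the card lie between 45.7 kcal/mol and 52.9 kcal/mol; the median is 51.5 kcal/mol. As an estimate for a member left out, the median of the others has a mean absolute error of 2.3 kcal/mol; for 79% of the members it lies within two kcal/mol. For this reaction the estimate, the median of the other members, is 51.5 kcal/mol. Its calculated barrier is 50.6 kcal/mol. That lies inside the span of the card's middle eight tenths. The estimate missed by 0.9 kcal/mol, too high; that is smaller than the card's mean error of 2.3 kcal/mol. At the saddle point, for C7-N1 the card's middle eight tenths run from 1.78 Å to 1.83 Å, the card's estimate is 1.81 Å, the calculated length 1.81 Å; for N6-N9 the card's middle eight tenths run from 2.13 Å to 2.26 Å, the card's estimate is 2.16 Å, the calculated length 2.13 Å. The saddle point is late, judged by how far the bond changes have come.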